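Look at the step as drawn, and begin with what sits on its reacting atoms: `Fc1cccc([C:5](=[CH:2]/[CH:7]=[CH2:8])/[CH:11]=[CH:4]\[CH3:1])c1>>Fc1cccc([C:5](/[CH:2]=[CH:7]\[CH3:8])=[CH:11]/[CH:4]=[CH2:1])c1`. One end of the carbon chain, C1, is a methyl group, and one of its three hydrogens is H1. The other end, C8, is a methylene end with two hydrogens. C5, in the middle of the chain, bears the only substituent, a phenyl ring with a fluorine meta to the point of attachment. C2, C4, C7 and C11 each carry one hydrogen and nothing else. As drawn, from left to right, this step is a [1,7]-sigmatropic hydrogen shift.

What does that ask of these atoms? Count along the chain: C1, C4, C11, C5, C2, C7, C8, seven carbons in all. Between the two ends lie three double bonds, C4-C11, C5-C2 and C7-C8, separated by the single bonds C11-C5 and C2-C7. Across the C4-C11 double bond, C1 and C5 stand cis. Which bonds change? Every bond of the chain does, and two bonds to hydrogen. H1-C1 breaks and H1-C8 forms. C1-C4 rises to a double bond. C4-C11 drops to a single bond. C11-C5 rises to a double bond. C5-C2 drops to a single bond. C2-C7 rises to a double bond. C7-C8 drops to a single bond. Strip the labels and the two sides are drawn identically, `C=C/C=C(\C=C/C)c1cccc(F)c1` on the left and `C=C/C=C(\C=C/C)c1cccc(F)c1` on the right. And what is new in the product? C8 is now the methyl group, cis to C5 across the C2-C7 double bond, and C1 is now the methylene end.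

Gas phase, electronic energies, barriers from the reactant at its lowest located minimum; the geometries come from B3LYP-D3(BJ)/def2-SVP. From M06-2X/def2-TZVP to ωB97M-V/def2-TZVP this step's barrier goes from 25.7 kcal/mol to 27.3 kcal/mol: by +1.6 kcal/mol. The class's own record, 151 steps computed alike: a median move of +1.4 kcal/mol, eight of ten from +1.0 kcal/mol to +1.9 kcal/mol: this step lies inside that span. In eight of ten or more of these steps the class's median, added to the barrier at M06-2X/def2-TZVP, gave the barrier at ωB97M-V/def2-TZVP to within 0.5 kcal/mol: on a next step of the class computed alike allow for that much. This step's own sum, 27.1 kcal/mol, misses its barrier at ωB97M-V/def2-TZVP by 0.2 kcal/mol: within the allowance.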